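Reaction at hand, `C[SiH:1](C)[CH2:5]/[CH:8]=[CH:9]/c1ccc(Br)cc1>>C[SiH:1](C)[C@@H:9](c1ccc(Br)cc1)[CH:8]=[CH2:5]`: Si1-C9 has to form and Si1-C5 has to break. Reading the drawing for my own notes: Si1 carries two methyl groups and one hydrogen, and on the left it is bonded to C5, the methylene end of the three-carbon chain. The bromophenyl group stands on the other end of that chain, C9. On the right Si1 is bonded to C9, which now holds the bromophenyl group, one hydrogen and a vinyl group, and C5 is the terminal carbon of that vinyl group. The chain changes as well: C5-C8 rises to a double bond and C8-C9 drops to a single bond.

As drawn, from left to right, this step is a 1,3-silyl shift of an allylsilane.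

The saddle point of this step and the minima on both sides were optimised at B3LYP-D3(BJ)/def2-SVP. Every other level in these notes is a single point on those geometries. So, three things to pin down. How high is the saddle point above the reactant? What do the other levels give for that same saddle point? And what separates the two ends of the step?

Convention for these notes: unless something else is named, an energy here is an electronic energy at B3LYP-D3(BJ)/def2-SVP in the gas phase, and a barrier is counted from the reactant at its lowest located minimum. At the geometry's own level, the step costs a barrier of 47.8 kcal/mol in electronic energy above the reactant at its lowest located minimum at B3LYP-D3(BJ)/def2-SVP in the gas phase. Moving on to the single points, the same structures give a barrier of 47.8 kcal/mol in electronic energy above the reactant at its lowest located minimum at M06-2X/6-31G(d)//B3LYP-D3(BJ)/def2-SVP in the gas phase. The remaining level gives a barrier of 45.8 kcal/mol in electronic energy above the reactant at its lowest located minimum at M06-2X/def2-TZVP//B3LYP-D3(BJ)/def2-SVP in the gas phase.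

Now the two ends of the step, `C[SiH](C)C/C=C/c1ccc(Br)cc1` on one side and `C=C[C@H](c1ccc(Br)cc1)[SiH](C)C` on the other. The geometry's own level has a 5.5 kcal/mol reaction energy in electronic energy between the separate, relaxed molecules of the two sides at B3LYP-D3(BJ)/def2-SVP in the gas phase. The single points on those minima give a 4.7 kcal/mol reaction energy in electronic energy between the separate, relaxed molecules of the two sides at M06-2X/6-31G(d)//B3LYP-D3(BJ)/def2-SVP in the gas phase. For the remaining level, the calculation has a 4.4 kcal/mol reaction energy in electronic energy between the separate, relaxed molecules of the two sides at M06-2X/def2-TZVP//B3LYP-D3(BJ)/def2-SVP in the gas phase.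

Last for these notes come the shifts of the barrier, taken in the same order of levels. Set against B3LYP-D3(BJ)/def2-SVP, M06-2X/6-31G(d)//B3LYP-D3(BJ)/def2-SVP moves the barrier, counted from the reactant at its lowest located minimum, by 0.0 kcal/mol, which counts as about the same, both in electronic energy in the gas phase. Then the second single-point level: set against B3LYP-D3(BJ)/def2-SVP, M06-2X/def2-TZVP//B3LYP-D3(BJ)/def2-SVP lowers the barrier, counted from the reactant at its lowest located minimum, by 1.9 kcal/mol, both in electronic energy in the gas phase.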